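`C/[N+:8]([O-:9])=[CH:1]/c1ccccc1Cl.c1coc([C:3]#[CH:5])c1`

Take the ring of five atoms in which the bonds change: C1, N8, O9, C5 and C3. Written out, the reaction runs `C/[N+:8]([O-:9])=[CH:1]/c1ccccc1Cl.c1coc([C:3]#[CH:5])c1>>C[N:8]1[O:9][CH:5]=[C:3](c2ccco2)[C@@H:1]1c1ccccc1Cl`. As drawn, from left to right, this step is a 1,3-dipolar cycloaddition of a nitrone to an alkyne. What happens in that ring? C1-C3 forms, joining the carbon that bears the chlorophenyl group to the alkyne carbon that bears the furan ring. O9-C5 forms at the terminal alkyne carbon. C1-N8 drops to a single bond, and C3-C5, triple in the alkyne, is a double bond in the product.

So how high is the saddle point on this path? Which kind of energy do you quote, and where do you start counting? One saddle point can carry several correct numbers, so we begin with a convention: what follows is electronic energy at ωB97M-V/def2-TZVP on geometries from B3LYP-D3(BJ)/def2-SVP in the gas phase, with each barrier counted from the separated molecules, wherever nothing else is named. On that footing the step has a barrier that comes to 12.7 kcal/mol above the separated molecules, in electronic energy at ωB97M-V/def2-TZVP//B3LYP-D3(BJ)/def2-SVP in the gas phase.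

Now go through the kinds of energy. What does zero-point energy give? The step shows a barrier that comes to 13.5 kcal/mol above the separated molecules, in electronic energy with zero-point energy at ωB97M-V/def2-TZVP//B3LYP-D3(BJ)/def2-SVP in the gas phase. Enthalpy comes next, and you find a barrier that comes to 13.1 kcal/mol above the separated molecules, in enthalpy at ωB97M-V/def2-TZVP//B3LYP-D3(BJ)/def2-SVP in the gas phase. And free energy? The calculation places here a barrier that comes to 26.6 kcal/mol above the separated molecules, in free energy (harmonic, 1 atm) at ωB97M-V/def2-TZVP//B3LYP-D3(BJ)/def2-SVP in the gas phase.

What about the soft vibrations? The treatment of low modes after Grimme gives each vibration an entropy between that of a harmonic oscillator and that of a free rotor, the softer the vibration the closer to the rotor, while zero-point energy and enthalpy stay harmonic. With that treatment the step has a barrier that comes to 27.7 kcal/mol above the separated molecules, in free energy (low modes after Grimme, 1 atm) at ωB97M-V/def2-TZVP//B3LYP-D3(BJ)/def2-SVP in the gas phase.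

Next comes the standard state. In the harmonic treatment you now read a barrier that comes to 24.7 kcal/mol above the separated molecules, in free energy (harmonic, 1 M) at ωB97M-V/def2-TZVP//B3LYP-D3(BJ)/def2-SVP in the gas phase. With the low modes treated after Grimme, the step has a barrier that comes to 25.8 kcal/mol above the separated molecules, in free energy (low modes after Grimme, 1 M) at ωB97M-V/def2-TZVP//B3LYP-D3(BJ)/def2-SVP in the gas phase.

Where else can the count begin? The two partners also form a complex, a minimum of its own. Start there and you find a barrier that comes to 20.2 kcal/mol above the complex of the two partners, in electronic energy at ωB97M-V/def2-TZVP//B3LYP-D3(BJ)/def2-SVP in the gas phase. The same start in free energy gives a barrier that comes to 21.8 kcal/mol above the complex of the two partners, in free energy (low modes after Grimme, 1 M) at ωB97M-V/def2-TZVP//B3LYP-D3(BJ)/def2-SVP in the gas phase.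

Where does the step lead? It ends at the product `CN1OC=C(c2ccco2)[C@@H]1c1ccccc1Cl`. The step has a reaction energy of -40.6 kcal/mol between the minima at the two ends of the path, in electronic energy at ωB97M-V/def2-TZVP//B3LYP-D3(BJ)/def2-SVP in the gas phase. The path shows a reaction energy of -35.5 kcal/mol between the minima at the two ends of the path, in electronic energy at B3LYP-D3(BJ)/def2-SVP in the gas phase.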